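Let us put the step on the board: `c1(c2c(c(C(=O)NC3COC3)sc2nc(C)c1Cl)NC(c1ccc(-[c:1]2[n:10][n:6][c:3](C)[n:2][n:7]2)cc1)=O)C.CO[CH:9]=[CH2:5]>>C[C@@:3]12[N:2]=[N:7][C@:1](c3ccc(C(Nc4c5c(c(Cl)c(C)nc5sc4C(NC4COC4)=O)C)=O)cc3)([N:10]=[N:6]2)[CH2:5][C@H:9]1OC`.

At first sight the forecaster pictured the tetrazine ring as an electron-poor four-atom partner reacting through C1 and C3, with the double bond of the methyl vinyl ether as the electron-rich two-atom partner. The forecaster reasoned that the methoxy group would push electron density onto C5 and that this methylene carbon would be the nucleophilic end of the alkene. C5 should attack the aryl-bearing carbon C1. The forecaster reasoned that the aryl group would stabilise developing charge in the ring. The oxygen-bearing C9 would have to reach C3, and the forecaster judged that site less electrophilic because of its donating methyl group. The forecaster thought that C9 would be hindered by its substituent. The forecaster expected a clearly asynchronous transition state with C1-C5 the shorter of the two forming bonds.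

For the barrier, the forecaster argued that the tetrazine would pay a price on reaction, but that a strong donor-acceptor orbital match would ease the electronic barrier. It reasoned that dispersion attraction between the partners would stabilise the transition state. It judged that the methyl group would slightly deactivate the tetrazine and that the aryl group would offer only limited activation.

Now we turn from those arguments to the calculation.

In kind, the step is a cycloaddition of an alkene to a tetrazine, as far as the bicycle that still holds nitrogen.

The origin of both energies and geometries is a neural network potential, OrbMol v2. The potential imitates ωB97M-V with def2-TZVPD. Energies and geometries both carry a correction from a small network trained on like steps at the potential's target DFT level.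

Counting starts at the separated molecules, with gas-phase electronic energy.

How high is this step? The calculation shows a 15.3 kcal/mol barrier. The blind forecast of 9.0 kcal/mol for the barrier lay 6.3 kcal/mol too low. For the two sides of the equation we have a -16.8 kcal/mol reaction energy, between the separate, relaxed molecules of both sides. The path started from a single initial conformer.

Now the bonds, and here GFN2-xTB supplied the Wiberg bond orders and the charges. Let us read the product as drawn. C1 is bonded to C5, and C3 is bonded to C9. C5-C9 is a single bond, N6-N10 and N7-N2 are double bonds, and the four ring bonds from C1 and C3 to nitrogen are single bonds.

We can set the transition state beside that drawing. The old alkene unit shows a C5-C9 bond order of 1.43 at the saddle point. Between the nitrogens we find an N6-N10 bond order of 1.56 and an N7-N2 bond order of 1.54. Around C1 we read an N10-C1 bond order of 1.17 and a C1-N7 bond order of 1.19. Around C3 we read a C3-N6 bond order of 1.24 and a C3-N2 bond order of 1.24. The two bonds that form show a C1-C5 bond order of 0.41 and a C3-C9 bond order of 0.26.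

What about the distances? In the product the optimised structure has C1-C5 at 1.55 Å at the path's end and a C3-C9 distance of 1.56 Å in the path's last minimum. We begin with the bond to the aryl-bearing carbon. The optimised transition state has C1-C5 of length 2.00 Å. The guess of 2.07 Å for C1-C5 came out 0.07 Å too long. On the methyl-bearing side, the same structure has a C3-C9 separation of 2.20 Å at the saddle point. The guess of 2.42 Å for C3-C9 lay 0.22 Å too long.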